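Notes to self on this step. The forecaster had the structures, the bonds that change, the level, the medium and the question in front of it. It had nothing from the calculation: no energy, no length, no bond order.

The step as drawn: `C[C@@H]1[C@@H](C=O)[C@:7]2(c3cccc(C#N)c3)[N:1]=[N:6][C@H:9]1[N:4]=[N:5]2>>C[C@@H]1[C@@H](C=O)[C:7](c2cccc(C#N)c2)=[N:1][N:6]=[CH:9]1.[N:4]#[N:5]`.

As drawn, from left to right, this step is a retro-Diels-Alder loss of dinitrogen from the bridged adduct of an azine and an alkene or allene.

Reading the left side: C7 and C9 are the two bridgeheads. One bridge runs through N1 and N6, the other through N5 and N4, and each of these holds a nitrogen-nitrogen double bond. The third bridge is made of two carbons. The one bonded to C7 carries the aldehyde group, and the one bonded to C9 carries the methyl group. C7 also carries a benzene ring with a cyano group at the meta position, while C9 carries a hydrogen.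

C7-N5 and N4-C9 break, which sets N4 and N5 free as dinitrogen. On the right, the ring that stays contains C7, N1, N6, C9 and the two carbons of the third bridge. C7-N1 and C9-N6 rise to double bonds there, and N6-N1 drops to a single bond, while N5-N4 rises to a triple bond in the dinitrogen.

The forecaster judged that the step should run strongly downhill, with dinitrogen leaving and a conjugated ring staying behind. It reasoned that so steep a descent should give a transition state close to the reactant, an early one. The two breaking bonds would stretch past a normal single bond and would stay short of any product-like separation. The barrier should be low as well. The forecaster reasoned that character developing at C7 would spread into the aryl ring; it expected C7-N5 to be the longer of the two and N4-C9 the shorter.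

Now the optimised structures, with the lengths up front. For the bond at the aryl-bearing carbon, the calculation has C7-N5 at 1.48 Å at the reactant end of the path, then C7-N5 at 1.87 Å at the transition state.

The forecast of 2.05 Å for C7-N5 came out 0.18 Å too long.

The other breaking bond comes out with N4-C9 at 1.47 Å at the reactant end of the path, then N4-C9 at 1.71 Å at the transition state.

The forecast of 1.92 Å for N4-C9 came out 0.21 Å too long.

Next, the bonding itself. By bond order is meant the Wiberg bond order in the IAO basis, by charge the IAO charge, at B3LYP-D3(BJ)/def2-SVP. On the ring side the computed structure has a bond order of 1.24 for C7-N1 at the transition state and a bond order of 1.21 for C9-N6. Between the nitrogens it has a bond order of 2.31 for N5-N4 and a bond order of 1.58 for N6-N1. The two breaking bonds stand at a bond order of 0.53 for C7-N5 and a bond order of 0.65 for N4-C9.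

A look at the charges on the leaving pair: one atom shows -0.12 e on N5 at the reactant end of the path, then -0.06 e on N5 at the transition state. Its partner shows -0.09 e on N4 at the reactant end of the path, then -0.03 e on N4 at the transition state.

Now the question of how far the step has come at the top. Here C7-N5 has made 46% of its change in bond order, and N4-C9 has made 33% of its change in bond order. On average the two breaking bonds stand at 40% of their change in bond order.

The blind forecast that the transition state would be early holds: the transition state is early.

The energies close these notes. What follows is electronic energy at ωB97M-V/def2-TZVP on geometries from B3LYP-D3(BJ)/def2-SVP in the gas phase, with each barrier counted from the reactant at its lowest located minimum, wherever nothing else is named. Across the whole step the calculation has a -37.4 kcal/mol reaction energy at ωB97M-V/def2-TZVP//B3LYP-D3(BJ)/def2-SVP in the gas phase, in electronic energy, between the separate, relaxed molecules of the two sides.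

How high is the climb to the transition state? One set of structures, the saddle point and the minima on both sides as optimised at B3LYP-D3(BJ)/def2-SVP, gives a barrier in electronic energy above the reactant at its lowest located minimum in the gas phase of 11.1 kcal/mol at B3LYP-D3(BJ)/def2-SVP, 10.4 kcal/mol at B3LYP/6-31G(d), 12.5 kcal/mol at M06-2X/6-311+G(d,p), 13.7 kcal/mol at ωB97X-D/def2-TZVP and 13.6 kcal/mol at ωB97M-V/def2-TZVP.

The blind forecast of 17.0 kcal/mol for the barrier in electronic energy above the reactant at its lowest located minimum at ωB97M-V/def2-TZVP//B3LYP-D3(BJ)/def2-SVP in the gas phase came out 3.4 kcal/mol too high.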